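Question: which bonds change when formic acid meets a primary amine bearing a vinyl group, and how high is the barrier of that step? The bonds change in a ring of six reacting atoms at the saddle point, and the step as drawn is `O[CH:9]=[O:3].C=C[CH:6]([NH2:2])[CH3:8]>>[H]/[N:2]=[CH:6]/C=C.O[CH:9]([OH:3])[CH3:8]`. A class here gathers steps in which the same bonds change; in this step a carbon-carbon bond forms, a hydrogen-oxygen bond forms, a carbon-carbon bond breaks, a hydrogen-nitrogen bond breaks, a carbon-nitrogen single bond becomes a double bond and a carbon-oxygen double bond becomes a single bond; its fellow members are steps that start from two molecules, from a public data set, recomputed here. The sorting looks at the changing bonds and at which of them share an atom, at nothing beyond in the molecules; the members hold up to 10 non-hydrogen atoms. One reactant, `[O:3]=[CH:9]O`, is formic acid: its carbon C9 bears one hydrogen, a hydroxyl group and the doubly bonded oxygen O3. The other reactant, `C=C[CH:6]([CH3:8])[NH2:2]`, is an amine: C6 bears one hydrogen, a vinyl group, the methyl carbon C8 and the amino nitrogen N2, and N2 bears H2 and one further hydrogen. The methyl carbon changes partner: C8-C6 breaks and C9-C8 forms. The amino hydrogen H2 changes partner as well: H2-N2 breaks and O3-H2 forms. C6-N2 rises to a double bond, and C9-O3 drops to a single bond. New in `[H]/[N:2]=[CH:6]/C=C` is the carbon-nitrogen double bond: N2 now bears one hydrogen, and C6 bears one hydrogen and the vinyl group. New in `[CH3:8][CH:9](O)[OH:3]` are the carbon-carbon bond and the second hydroxyl group: C9 now bears the methyl group of C8, two hydroxyl groups and one hydrogen, and O3 bears the former H2. In this class two molecules meet at the saddle point; level, geometries and harmonic frequencies: B3LYP-D3(BJ)/def2-SVP; ideal gases, 298.15 K, 1 atm each; barriers count from the separated molecules. The Gibbs free energy of activation is the electronic barrier plus the changes in zero-point energy and thermal enthalpy, plus the entropy term, which is minus the temperature times the change in entropy. This step has an electronic barrier of 66.2 kcal/mol; in free energy it stands at 75.7 kcal/mol: a correction of +9.5 kcal/mol. At the saddle point the two partners travel and tumble as one body; the free motion that is lost shows in the entropy term, +11.8 kcal/mol by itself. Four in five of 92 counted steps of the class show a correction from +9.6 kcal/mol to +12.6 kcal/mol, median +11.3 kcal/mol; this step's correction lies under that range. With 11.3 kcal/mol added, the electronic barrier met the barrier in free energy within 1.7 kcal/mol in at least four of five counted steps; the same serves for a further step of the class. Here: 66.2 kcal/mol plus 11.3 kcal/mol makes 77.5 kcal/mol, against 75.7 kcal/mol computed: 1.8 kcal/mol apart, outside the margin.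

How often such an estimate holds was counted on some computed cases of the class; for further cases it may hold less often.

B3LYP-D3(BJ)/def2-SVP puts this step's electronic barrier too low: on the same geometries ωB97M-V/def2-TZVP gives 78.0 kcal/mol.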